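To be made in `COC[N:7]=[N+:8]=[N-:1].C[C:4](C(=O)C(F)(F)F)=[CH2:5]>>COC[N:7]1[N:8]=[N:1][CH2:5][C@@:4]1(C)C(=O)C(F)(F)F` are two bonds, N7-C4 and N1-C5, and no pair of atoms bonded on the left stands apart on the right. As drawn, from left to right, this step is a 1,3-dipolar cycloaddition of an azide to an alkene. The azide `COC[N:7]=[N+:8]=[N-:1]` is a chain of three nitrogens, N7, N8 and N1, with the methoxymethyl group on N7. In the drawing, N8 bears the formal positive charge and N1 the formal negative charge, and double bonds join N7 to N8 and N8 to N1. The alkene `[CH2:5]=[C:4](C)C(=O)C(F)(F)F` is also a ketone: its double bond runs from C4 to the methylene end C5, and C4 carries a methyl group and a trifluoroacetyl group. The new bond N7-C4 joins the azide nitrogen that bears the methoxymethyl group to the alkene carbon that bears the methyl and trifluoroacetyl groups. The new bond N1-C5 joins the terminal azide nitrogen to the methylene end. N7-N8 drops to a single bond, and C4-C5 drops to a single bond. The product `COC[N:7]1[N:8]=[N:1][CH2:5][C@@:4]1(C)C(=O)C(F)(F)F` is a triazoline with no formal charge, and its ring has five atoms, three nitrogens in a row and two carbons. In that product, C4 bears four different groups, namely N7, C5, the methyl group and the trifluoroacetyl group, and it is drawn as one enantiomer.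
The barriers told here are electronic energies, all at B3LYP-D3(BJ)/def2-SVP; nothing was optimised in a solvent model: the gas-phase geometries are kept, and the energy in such a model is computed on them as they are; every barrier is taken from the separated molecules. For this step a barrier of 11.3 kcal/mol in a conductor-like polarizable continuum model of acetonitrile stands beside one of 9.7 kcal/mol in the SMD (solvation model based on density) continuum model of acetonitrile; the shift with the change of model is -1.6 kcal/mol. Among the steps counted for the class, 647 in all, the same change of model shifts the barrier by -1.4 kcal/mol in the median, and by -1.7 kcal/mol to -1.0 kcal/mol in eight of ten; this step is one of the counted; it lies within that span. Should a further step of the class come up, take 1.4 kcal/mol off its barrier in the conductor-like model of acetonitrile to estimate the one in the SMD model of acetonitrile, plus or minus 0.4 kcal/mol (so far does the span reach from its median); no error of a continuum model is in that margin, only the spread of the shift. Worked through for this step, 11.3 kcal/mol less 1.4 kcal/mol equals 9.9 kcal/mol, beside 9.7 kcal/mol computed in the SMD model of acetonitrile, a distance of 0.2 kcal/mol, inside the margin; the barrier in the conductor-like model of acetonitrile, left as it is, lies 1.6 kcal/mol from the value computed in the SMD model of acetonitrile. On the same geometries the more reliable ωB97M-V/def2-TZVP puts this step's gas-phase barrier 7.6 kcal/mol higher than B3LYP-D3(BJ)/def2-SVP does.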